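`Br[C:2]#[N+:1][O-:4].c1coc([CH:8]=[O:7])n1`

Question: how high is the barrier of the step below, and on what does that number depend?

The ring in which the bonds change has five atoms, C2, N1, O4, C8 and O7, and it appears in `Br[C:2]#[N+:1][O-:4].c1coc([CH:8]=[O:7])n1>>Br[C:2]1=[N:1][O:4][C@H:8](c2ncco2)[O:7]1`. On the left, C2 carries bromine and is drawn with a triple bond to N1, and N1 carries O4, which bears the negative charge. The second molecule is an aldehyde: C8 is double-bonded to O7 and stands on an oxazole ring. C2-O7 forms and O4-C8 forms, so a ring closes. O7-C8 drops to a single bond, and C2-N1, drawn triple on the left, is drawn double on the right. Bromine stays on C2, the oxazole ring stays on C8, and C8 keeps its hydrogen. The step drawn here, read from left to right, is a 1,3-dipolar cycloaddition of a nitrile oxide to a carbonyl group.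

How high is the saddle point of this step? From which starting point is it counted? Does the number move with the level of theory, and with the medium?

As a convention, barriers are counted from the separated molecules; unless something else is named they are given in electronic energy, in the gas phase, at ωB97M-V/def2-TZVP//B3LYP-D3(BJ)/def2-SVP. For this step the calculation finds a barrier of 11.1 kcal/mol in electronic energy above the separated molecules at ωB97M-V/def2-TZVP//B3LYP-D3(BJ)/def2-SVP in the gas phase.

The complex at the reactant end of the path is a starting point of its own. The same saddle point then stands at a barrier of 15.6 kcal/mol in electronic energy above the complex of the two partners at ωB97M-V/def2-TZVP//B3LYP-D3(BJ)/def2-SVP in the gas phase. How far apart do the two zeros lie on the level used for the geometries? Counted from the complex of the two partners the barrier in electronic energy at B3LYP-D3(BJ)/def2-SVP in the gas phase is 6.2 kcal/mol higher than counted from the separated molecules. Keep basis-set superposition in mind: with a double-zeta basis, partners that sit close use each other's basis functions, so the complex and the saddle point both come out a few kcal/mol too low relative to the separated molecules.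

Now the level of theory, with the geometries left as they are. On the geometries optimised at B3LYP-D3(BJ)/def2-SVP, the saddle point's and those of the minima on both sides, the barrier in electronic energy above the separated molecules in the gas phase comes to 8.7 kcal/mol at B3LYP-D3(BJ)/def2-SVP, 9.4 kcal/mol at PBE0-D3(BJ)/def2-SVP, 10.6 kcal/mol at PBE0-D3(BJ)/def2-TZVP, 12.8 kcal/mol at ωB97X-D/def2-SVP and 11.1 kcal/mol at ωB97M-V/def2-TZVP. Each alternative can also be set against the level of the geometries. The first comparison keeps the basis set: in electronic energy in the gas phase, the change from B3LYP-D3(BJ)/def2-SVP to PBE0-D3(BJ)/def2-SVP//B3LYP-D3(BJ)/def2-SVP moves the barrier, counted from the separated molecules, by 0.7 kcal/mol, which counts as about the same. The second changes functional and basis set at once: in electronic energy in the gas phase, the change from B3LYP-D3(BJ)/def2-SVP to PBE0-D3(BJ)/def2-TZVP//B3LYP-D3(BJ)/def2-SVP raises the barrier, counted from the separated molecules, by 1.9 kcal/mol. The third keeps the basis set again and changes the functional: in electronic energy in the gas phase, the change from B3LYP-D3(BJ)/def2-SVP to ωB97X-D/def2-SVP//B3LYP-D3(BJ)/def2-SVP raises the barrier, counted from the separated molecules, by 4.1 kcal/mol.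

The medium comes last, with two continuum models for each of two solvents. Going from the gas phase to a conductor-like polarizable continuum model of acetonitrile at B3LYP-D3(BJ)/def2-SVP, in electronic energy, raises the barrier, counted from the separated molecules, by 2.5 kcal/mol, and going from the gas phase to the SMD (solvation model based on density) continuum model of acetonitrile at B3LYP-D3(BJ)/def2-SVP, in electronic energy, raises the barrier, counted from the separated molecules, by 1.6 kcal/mol. Going from the gas phase to a conductor-like polarizable continuum model of toluene at B3LYP-D3(BJ)/def2-SVP, in electronic energy, raises the barrier, counted from the separated molecules, by 1.4 kcal/mol, and going from the gas phase to the SMD (solvation model based on density) continuum model of toluene at B3LYP-D3(BJ)/def2-SVP, in electronic energy, raises the barrier, counted from the separated molecules, by 1.3 kcal/mol.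

What remains is where the step leads, the closed ring on the right of the drawing. The path has a reaction energy of -25.3 kcal/mol in electronic energy between the minima at the two ends of the path at B3LYP-D3(BJ)/def2-SVP in the gas phase. The same path shows a reaction energy of -36.7 kcal/mol in electronic energy between the minima at the two ends of the path at ωB97M-V/def2-TZVP//B3LYP-D3(BJ)/def2-SVP in the gas phase.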